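Two methyl groups, a ring methylene and an imine nitrogen sit on or next to the reacting atoms of the step drawn as `[H]/N=[C:3]1\[C:5](C)=[C:4](C)C[CH2:2]1>>C[C:5]([C:4]1(C)C[CH2:2]1)=[C:3]=N`. By its class are meant the steps of two public data sets, computed anew, that share its pattern of bonds formed, broken and changed in order between the same elements.

The reactant is a carbocycle of five ring atoms: C3, C5, C4, C2 and one unlabelled methylene carbon, which stands between C4 and C2. C3 carries the imine nitrogen by a double bond, and that nitrogen bears one hydrogen. C5 and C4 are the two ends of the ring's carbon-carbon double bond, and each of them bears a methyl group. C2 is a methylene carbon with two hydrogens, bound to C3 and to the unlabelled methylene. As drawn, C2 and C4 share no bond: they are linked through C3 and C5 on one side of the ring and through the unlabelled methylene on the other.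

The step joins these two atoms. The new bond C2-C4 forms and C2-C3 breaks. C5-C4 drops to a single bond, and C3-C5 rises to a double bond. No bond to nitrogen or to hydrogen is made or lost in the step. At the saddle point the reacting atoms C2, C3, C5 and C4 form a ring of four atoms.

The product holds a new three-membered ring of C4, C2 and the unlabelled methylene, and C4 now bears its methyl group, those two ring carbons and C5. C3 now bears two double bonds, one to C5 and one to nitrogen, which makes the product a ketenimine.

The geometries come from B3LYP-D3(BJ)/def2-SVP; the barriers, electronic energies in the gas phase, count from the minimum at the reactant end of the path. This step's barrier reads 92.3 kcal/mol at B3LYP/def2-SVP and 92.4 kcal/mol at B3LYP-D3(BJ)/def2-SVP, a move by +0.1 kcal/mol. Among the 808 steps of its class computed alike the median move is -0.4 kcal/mol; between -1.4 kcal/mol and +0.4 kcal/mol lie eight of ten: this step lies inside that span. A small median move, -0.4 kcal/mol: what counts on a next step of this class computed alike is the allowance, 1.0 kcal/mol around the barrier at B3LYP/def2-SVP with the median added: it held in eight of ten or more of these steps. For this step too the sum came within the allowance: 91.9 kcal/mol, 0.5 kcal/mol from its barrier at B3LYP-D3(BJ)/def2-SVP; with nothing added the two barriers lie 0.1 kcal/mol apart; this step is itself among the 808 steps counted.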